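A: Look at the ketone `C[C:9]1=[CH:3][CH2:1][C:4](=[O:6])[C@H:7]1C` around the carbonyl carbon. C4 carries O6 and has two ring neighbours: C1, a methylene, and C7, which bears a methyl group and one hydrogen. C7 is joined to C9, which bears the other methyl group and is double-bonded to C3. C3 is bonded to C1, which gives a five-membered ring.

B: What has to change on the way to `C=C/C(C)=C/C` and `[C-]#[O+]`?

A: C1-C4 breaks and C7-C4 breaks, so C4 and O6 leave the ring as one molecule. C4-O6 rises to a triple bond. C1-C3 rises to a double bond, C9-C7 rises to a double bond, and C3-C9 drops to a single bond. In the diene `[CH2:1]=[CH:3]/[C:9](C)=[CH:7]/C`, C1 is a methylene end, while C7 and C9 each bear a methyl group. The step drawn here, read from left to right, is a cheletropic loss of carbon monoxide from a cyclic ketone to a diene.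

B: Where does the saddle point come from?

A: The saddle point and the minima on both sides were optimised at B3LYP-D3(BJ)/def2-SVP, and every other level is a single point on those geometries.

B: Then the questions are these. How high is the barrier at the geometry's own level, and how far does the number differ from level to level?

A: Unless something else is named, an energy here is an electronic energy at B3LYP-D3(BJ)/def2-SVP in the gas phase, and a barrier is counted from the reactant at its lowest located minimum. For this ketone, the calculation gives a barrier in electronic energy above the reactant at its lowest located minimum at B3LYP-D3(BJ)/def2-SVP in the gas phase that comes to 53.1 kcal/mol.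

B: And the single point with the same basis set?

A: That one brings a barrier in electronic energy above the reactant at its lowest located minimum at B3LYP/def2-SVP//B3LYP-D3(BJ)/def2-SVP in the gas phase that comes to 54.0 kcal/mol.

B: Now the level with another basis set.

A: There the saddle point comes out with a barrier in electronic energy above the reactant at its lowest located minimum at B3LYP-D3(BJ)/6-31G(d)//B3LYP-D3(BJ)/def2-SVP in the gas phase that comes to 51.4 kcal/mol.

B: And the remaining level, with its own functional and its own basis set?

A: On the same structures, that single point yields a barrier in electronic energy above the reactant at its lowest located minimum at PBE0-D3(BJ)/def2-TZVP//B3LYP-D3(BJ)/def2-SVP in the gas phase that comes to 56.5 kcal/mol.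

B: Now the reaction energies, in the same order of levels.

A: The ketone and its two products are separated by a 29.4 kcal/mol reaction energy in electronic energy between the separate, relaxed molecules of the two sides at B3LYP-D3(BJ)/def2-SVP in the gas phase. The step then carries a 25.4 kcal/mol reaction energy in electronic energy between the separate, relaxed molecules of the two sides at B3LYP/def2-SVP//B3LYP-D3(BJ)/def2-SVP in the gas phase. Next stands a 29.2 kcal/mol reaction energy in electronic energy between the separate, relaxed molecules of the two sides at B3LYP-D3(BJ)/6-31G(d)//B3LYP-D3(BJ)/def2-SVP in the gas phase. The series closes with a 34.1 kcal/mol reaction energy in electronic energy between the separate, relaxed molecules of the two sides at PBE0-D3(BJ)/def2-TZVP//B3LYP-D3(BJ)/def2-SVP in the gas phase.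

B: Back to the saddle point. Which way does each single point differ from the geometry's own level, and by how much?

A: Set against B3LYP-D3(BJ)/def2-SVP, B3LYP/def2-SVP//B3LYP-D3(BJ)/def2-SVP moves the barrier, counted from the reactant at its lowest located minimum, by 0.8 kcal/mol, which counts as about the same, both in electronic energy in the gas phase.

B: And the level with the other basis set?

A: Set against B3LYP-D3(BJ)/def2-SVP, B3LYP-D3(BJ)/6-31G(d)//B3LYP-D3(BJ)/def2-SVP lowers the barrier, counted from the reactant at its lowest located minimum, by 1.7 kcal/mol, both in electronic energy in the gas phase.

B: And the remaining one?

A: Set against B3LYP-D3(BJ)/def2-SVP, PBE0-D3(BJ)/def2-TZVP//B3LYP-D3(BJ)/def2-SVP raises the barrier, counted from the reactant at its lowest located minimum, by 3.4 kcal/mol, both in electronic energy in the gas phase. Outside that comparison, ωB97M-V/def2-TZVP, which benchmarks usually find more accurate, gives this step a reaction energy of +25.2 kcal/mol on the same geometries. ωB97M-V/def2-TZVP also gives this step a barrier of 55.9 kcal/mol, though there it is not clearly the better level.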